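`O=[c:7]1[o:6][n:1][c:4](-[c:2]2ccc(-c3ncco3)nc2)[o:3]1>>O=[C:7]=[O:6].c1coc(-c2cc[c:2]([N:1]=[C:4]=[O:3])cn2)n1`

`CC(C)Oc1cc[c:2](-[c:4]2[n:1][o:6][c:7](=O)[o:3]2)cn1>>CC(C)Oc1cc[c:2]([N:1]=[C:4]=[O:3])cn1.O=[C:7]=[O:6]`

The two reactions shown share their class: either one, taken from left to right as drawn, is a loss of carbon dioxide from a dioxazolone to an isocyanate (the Lossen type).

The single change between the two structures is one group on the pyridine ring: the oxazol-2-yl member carries an oxazole ring there, joined through the carbon that stands between the oxazole's oxygen and nitrogen, and the isopropoxy member carries the isopropoxy group, joined through its oxygen. On the left-hand side of each reaction stands one molecule, a five-membered dioxazolone ring attached to the pyridine ring. The pyridine carbon at that attachment is C2, and the bond out to the dioxazolone is C2-C4. The dioxazolone ring runs C4, N1, O6, C7, O3 and back to C4, with a carbonyl oxygen on C7. On the right-hand side stand two molecules: carbon dioxide and the pyridyl isocyanate. Carbon dioxide is made of C7, O6 and the carbonyl oxygen. The isocyanate chain is C2, N1, C4, O3. For both members the bond changes are the same. C2-N1 forms. C2-C4, N1-O6 and C7-O3 break. C4-O3 rises to a double bond, and O6-C7 rises to a double bond. The changed group stands on neither an atom whose bonds change nor a neighbour of one. On each side it sits further off, on the ring carbon across from C2, three ring bonds away in either direction and directly bonded to the ring nitrogen.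

Which member has the lower, that is the more negative, reaction energy is said only for differences above 1.0 kcal/mol; in the solvent model no structure is relaxed again: reactants and products stand as optimised in the gas phase; what is compared throughout is the electronic reaction energy at B3LYP-D3(BJ)/def2-SVP; a reaction energy is, for both members, the difference between the separate, relaxed molecules of the two sides, left-hand side subtracted from right-hand side.

In the gas phase the reaction energy of the oxazol-2-yl member is -42.0 kcal/mol and that of the isopropoxy member -39.4 kcal/mol, so that the oxazol-2-yl member lies 2.6 kcal/mol lower.

The oxazol-2-yl member's reaction energy in a conductor-like polarizable continuum model of toluene amounts to -41.7 kcal/mol, the isopropoxy member's to -38.9 kcal/mol, so that the oxazol-2-yl member lies 2.8 kcal/mol lower.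

Subtracting the oxazol-2-yl member's reaction energy from the isopropoxy member's gives the energy of a formal exchange: the isopropoxy member's reaction forwards, the oxazol-2-yl member's backwards.

Between the gas phase and the conductor-like model of toluene the shifts in reaction energy are +0.3 kcal/mol for the oxazol-2-yl member, +0.5 kcal/mol for the isopropoxy member; the difference reads +2.6 kcal/mol in the gas phase and +2.8 kcal/mol in the conductor-like model of toluene and so changes by 0.2 kcal/mol.

For this class the count runs over 269 pairs, which draw on 190 reactions: by size, reaction energies shift by 0.6 kcal/mol in the median and differences change by 0.1 kcal/mol; eight in ten differences change by no more than 0.3 kcal/mol; for the 104 pairs that can be ranked in the gas phase, the ranking in the conductor-like model of toluene is the same in 100, reversed in none and too close to call in 4; this pair is part of that count.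

In the case of one more pair from this class, the difference in the conductor-like model of toluene can be put equal to the one in the gas phase, a rule that is off by 0.3 kcal/mol or less eight times out of ten; in 100 of the 104 ranked pairs the lower member stays the same; the 0.1 kcal/mol of a difference compares with 0.6 kcal/mol for a reaction energy on its own: at least double; whether the continuum model is right in itself, these counts do not say.

The rule, applied to this pair, misses by 0.2 kcal/mol, within the 0.3 kcal/mol allowed; the oxazol-2-yl member stays the lower member, in the gas phase and in the conductor-like model of toluene.

How often such an estimate holds was counted on some computed cases of the class; for further cases it may hold less often.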